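Start from the drawing of `CCO/[CH:3]=[CH:6]/[CH2:5][O:2][C:1](C)=[CH2:9]`. O2 links two pieces: on one side C1, which carries a methyl group and the methylene end C9; on the other side C5, a saturated carbon joined to C6, which is doubly bonded to C3. C3 bears the ethoxy group. In the product `CCO[C@H:3]([CH2:9][C:1](C)=[O:2])[CH:6]=[CH2:5]` the ethoxy carbon C3 is saturated and tied to C9, C1 is the carbon of a ketone, and C5 is a terminal alkene carbon. Reading the two side by side: C9-C3 forms, O2-C5 breaks, C1-O2 rises to a double bond, C5-C6 rises to a double bond, C9-C1 drops to a single bond, and C6-C3 drops to a single bond. The reacting atoms form a ring of six atoms at the transition state, in a chair shape.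

How high is the climb? The forecaster reasoned that the methyl group on C1 would stabilise the developing carbonyl and trim the barrier. It reasoned that the ethoxy oxygen on C3 could use a lone pair to support positive character on the allyl part while the carbon-oxygen bond loosens, so that the barrier should fall further below that of the unsubstituted parent. For the reaction energy the forecaster expected a strongly downhill ketone-forming step. It thought that losing the enol ether conjugation of the ethoxy group would take some of that back.

Convention for these notes: barriers are counted from the reactant at its lowest located minimum; unless something else is named they are given in electronic energy, in the gas phase, at ωB97M-V/def2-TZVP//B3LYP-D3(BJ)/def2-SVP. On the height of the saddle point, the blind forecast of 24.0 kcal/mol for the barrier in electronic energy above the reactant at its lowest located minimum at ωB97M-V/def2-TZVP//B3LYP-D3(BJ)/def2-SVP in the gas phase came out 8.7 kcal/mol too low. Between the two ends of the step, the blind forecast of -18.0 kcal/mol for the reaction energy in electronic energy between the separate, relaxed molecules of the two sides at ωB97M-V/def2-TZVP//B3LYP-D3(BJ)/def2-SVP in the gas phase came out 1.5 kcal/mol too low, which counts as a hit.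

Now the same geometries at the other levels: with the saddle point and the minima on both sides kept as optimised at B3LYP-D3(BJ)/def2-SVP, the barrier in electronic energy above the reactant at its lowest located minimum in the gas phase comes to 26.8 kcal/mol at B3LYP-D3(BJ)/def2-SVP, 29.8 kcal/mol at B3LYP/6-31G(d), 25.7 kcal/mol at B3LYP-D3(BJ)/def2-TZVP, 29.2 kcal/mol at PBE0-D3(BJ)/def2-TZVP and 32.7 kcal/mol at ωB97M-V/def2-TZVP. Shifts against the geometry's own level, one by one. In electronic energy in the gas phase, the change from B3LYP-D3(BJ)/def2-SVP to B3LYP/6-31G(d)//B3LYP-D3(BJ)/def2-SVP raises the barrier, counted from the reactant at its lowest located minimum, by 3.0 kcal/mol. In electronic energy in the gas phase, the change from B3LYP-D3(BJ)/def2-SVP to B3LYP-D3(BJ)/def2-TZVP//B3LYP-D3(BJ)/def2-SVP lowers the barrier, counted from the reactant at its lowest located minimum, by 1.1 kcal/mol. In electronic energy in the gas phase, the change from B3LYP-D3(BJ)/def2-SVP to PBE0-D3(BJ)/def2-TZVP//B3LYP-D3(BJ)/def2-SVP raises the barrier, counted from the reactant at its lowest located minimum, by 2.4 kcal/mol.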